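First sight of the drawn step: `CC(=O)O[C:6]#[C:9][CH2:3][O:2][CH:1]=[CH2:4]>>CC(=O)O[C:6]([CH2:4][CH:1]=[O:2])=[C:9]=[CH2:3]`. The forecaster pictured a concerted shift in which C4 would attack C6 while O2 would let go of C3. The step drawn here, read from left to right, is a propargyl Claisen-type [3,3]-sigmatropic rearrangement to an allene.

The structures can be read atom by atom. In the reactant C6 and C9 share a triple bond, and the ester oxygen is attached to C6. C9 carries the methylene carbon C3, C3 is bonded to O2, and O2 is bonded to C1, which shares a double bond with the terminal carbon C4. The chain from C4 through C1, O2, C3 and C9 to C6 holds six atoms. In the product C4 is bonded to C6, C1 and O2 share the double bond of an aldehyde, and C6, C9 and C3 make up an allene. C4-C6 forms and O2-C3 breaks.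

From these structures the forecaster reasoned that the six atoms would pass through a cyclic transition state. The forecaster reasoned that this transition state would be polarised. It thought the part made of C4, C1 and O2 would carry some negative character, and it thought the part made of C3, C9 and C6 would carry some positive, allenyl-cation-like character. It reasoned that the carbon-oxygen bond would loosen ahead of the new carbon-carbon bond. The ester oxygen on C6 should then feed lone-pair density into the electron-poor fragment, and that donation should lower the barrier relative to the bare propargyl vinyl ether. The forecaster judged that the donation would be weak because the ester carbonyl should withdraw from that oxygen. It expected only a small lowering from this source. It also reasoned that bending the linear alkyne toward the allene geometry should cost energy, and it expected that cost to keep the barrier above that of the all-alkene analogue. The forecaster concluded that these effects would fix its figure for the barrier. The forecaster expected the breaking O2-C3 bond to be stretched because bond breaking would run ahead of bond making. It expected the forming C4-C6 contact to be still long at that point. It judged that the six-membered cyclic transition state would be neither reactant-like nor product-like in a dominant way. It concluded that the transition state would be central.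

The height of the climb comes up next. What follows is electronic energy at PBE0-D3(BJ)/def2-TZVP on geometries from B3LYP-D3(BJ)/def2-SVP in the gas phase wherever nothing else is named, with each barrier counted from the reactant at its lowest located minimum. The calculation finds a barrier in electronic energy above the reactant at its lowest located minimum at PBE0-D3(BJ)/def2-TZVP//B3LYP-D3(BJ)/def2-SVP in the gas phase that comes to 23.4 kcal/mol. The blind forecast of 29.0 kcal/mol for the barrier in electronic energy above the reactant at its lowest located minimum at PBE0-D3(BJ)/def2-TZVP//B3LYP-D3(BJ)/def2-SVP in the gas phase came out 5.6 kcal/mol too high. Beside it stands a reaction energy in electronic energy between the separate, relaxed molecules of the two sides at PBE0-D3(BJ)/def2-TZVP//B3LYP-D3(BJ)/def2-SVP in the gas phase that comes to -28.8 kcal/mol.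

Then comes the geometry of the two bonds named above. For the bond that breaks, the path runs from O2-C3 at 1.42 Å at the reactant end of the path to O2-C3 at 1.55 Å at the transition state. The forecast of 1.92 Å for O2-C3 came out 0.37 Å too long. For the bond that forms, the optimised structures have C4-C6 at 1.51 Å at the product end of the path and C4-C6 at 2.00 Å at the transition state. The forecast of 2.20 Å for C4-C6 came out 0.20 Å too long.

How far have the bonds come by the saddle point? By bond order is meant the Wiberg bond order in the IAO basis, by charge the IAO charge, at B3LYP-D3(BJ)/def2-SVP. The two bonds of the drawn change carry C4-C6 with a bond order of 0.42 at the transition state and O2-C3 with a bond order of 0.76. Along the ring stand C1-O2 with a bond order of 1.27 and C3-C9 with a bond order of 1.18. The two remaining ring bonds have C4-C1 with a bond order of 1.46 and C9-C6 with a bond order of 2.26. The saddle point has a single imaginary frequency of 492i cm-1. C4-C6 makes up 93% of the stretching of the two forming and breaking bonds in the imaginary mode, and O2-C3 makes up 7% of the stretching of the two forming and breaking bonds in the imaginary mode. The path has a single stage. C4-C6 stands at 43% of its change in bond order at the transition state, and O2-C3 stands at 19% of its change in bond order. On average the two forming and breaking bonds stand at 31% of their change in bond order. At the transition state, O2-C3 is less advanced than C4-C6. Along the path C4-C6 changes before O2-C3. The blind forecast that bond breaking would run ahead of bond making does not hold. The blind forecast that the transition state would be central does not hold: the transition state is early.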